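Bonds to make and bonds to lose order, labels as drawn: `COC(=O)C[N:4]=[N+:6]=[N-:9].C[C:8](CO)=[CH2:5]>>COC(=O)C[N:4]1[N:6]=[N:9][CH2:5][C@:8]1(C)CO`. Notes to self, starting with the left-hand molecule. It is an organic azide, a chain of three nitrogens, N4, N6 and N9, with a formal plus on N6 and a formal minus on N9. N4 carries a methylene group that links it to a methyl ester. The other molecule is an allylic alcohol. Its double bond C8-C5 ends in the bare methylene carbon C5, while C8 carries a methyl group and a hydroxymethyl group. At the substituted end of each molecule, N4-C8 forms, joining the nitrogen that holds the ester chain to the carbon that holds the methyl and hydroxymethyl groups. At the other end of each, N9-C5 forms, joining the terminal nitrogen to the methylene carbon. No bond breaks outright in the drawing. N4-N6 drops to a single bond, and C8-C5 drops to a single bond. The product has a new five-membered ring of three nitrogens and two carbons, and the formal charges are gone. C8 is now a stereocentre, and C5 is a ring methylene bound to N9.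

For this reaction's class there is a card (a summary in numbers, counted over reactions of one class), made from 31 reactions that we computed ourselves; as drawn, each is a 1,3-dipolar cycloaddition of an azide to an alkene; they all pair an azide with 1,1-dicyanoethene or a 1,1-disubstituted alkene; for each the path counted is the one that bonds the substituted carbon of the alkene to the substituted nitrogen of the azide. All energies here are electronic, at ωB97M-V/def2-TZVP//B3LYP-D3(BJ)/def2-SVP in the gas phase, and a barrier is measured from the separated molecules. With 17.8 kcal/mol as their median, eight of ten of the card's barriers fall between 16.0 kcal/mol and 20.4 kcal/mol. On its own members, one left out at a time, the card's estimate errs by 1.3 kcal/mol on the mean and stays within two kcal/mol for 77% of them. This reaction's own estimate, made without it, is 17.8 kcal/mol. For this reaction the calculation gives a barrier of 15.0 kcal/mol. Against the card's middle eight tenths this barrier lies under the span's lower end. By 2.8 kcal/mol the estimate is too high: a miss larger than the card's mean error, 1.3 kcal/mol. At the saddle point, eight of ten of the card's reactions show N4-C8 at 2.17 Å to 2.32 Å; estimate 2.20 Å, calculation 2.26 Å; eight of ten of the card's reactions show N9-C5 at 1.88 Å to 2.10 Å; estimate 2.02 Å, calculation 2.10 Å. Which of the two forming bonds is the longer, the estimate has right: N4-C8.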